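`[CuH:1]<-1(<-[CH:5](Cn2c(C)nc3ccc(cc32)Nc2nc(nc3c2cccc3)Cl)=[CH2:4]1)<-[C:3]1N(c2c(cc(C)cc2C)C)C=CN1c1c(cc(cc1C)C)C`

The organic partner is an allyl benzimidazole, and its end alkene, C5-C4, sits side-on on the copper atom, Cu1. The benzimidazole carries a methyl group on the ring carbon between its nitrogens, and its benzo ring carries an amine link out to a chloroquinazoline, which stays a spectator in the drawing. Here is the step to work through:

`[CuH:1]<-1(<-[CH:5](Cn2c(C)nc3ccc(cc32)Nc2nc(nc3c2cccc3)Cl)=[CH2:4]1)<-[C:3]1N(c2c(cc(C)cc2C)C)C=CN1c1c(cc(cc1C)C)C>>[Cu:1]([C@H:5](Cn1c2cc(ccc2nc1C)Nc1nc(nc2c1cccc2)Cl)[CH3:4])<-[C:3]1N(C=CN1c1c(cc(cc1C)C)C)c1c(C)cc(cc1C)C`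

What happens here is the shift of a hydride from copper to the end carbon of a bound alkene.

Now for what sits on the metal. At the start Cu1 holds the alkene through C5 and C4, the hydrogen H1, and C3, a ring carbon flanked by nitrogens. The ligands of Cu1 at the start include a dimesityl imidazolylidene carbene. For the atoms that move, H1 is the traveller, and Cu1, C4 and C5 rearrange around it. In the drawing C4-H1 forms while Cu1-H1 and Cu1-C4 break. In the end drawing C4 is a methyl group, and C5 is a stereocentre carrying Cu1, a hydrogen, that methyl group and the methylene leading to the benzimidazole. Cu1 keeps C3 throughout.

The origin of energies and geometries is a neural network potential, OrbMol v2; OrbMol v2 approximates ωB97M-V/def2-TZVPD; a small network taught at that level on like steps corrected both geometries and energies.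

A few things stay open in the drawing, and I want them settled before reading any shapes. Can the addition run the other way round? The direction of addition was set by the drawing and not found by the calculation, and the direction with Cu1 on C4 is not told here. Does the chloroquinazoline or any other part of the molecule join in? No other reactive group of the molecule was tried. Which spin state applies along the path? All three points were computed with paired spins, as a singlet. How does the moving hydrogen enter the energy count? Zero-point energy is left out of the electronic energies, while a hydrogen moves in this step.

On to the shape, beginning with the traveller on its copper side. In the first minimum Cu1-H1 is 1.57 Å, at the saddle point 1.61 Å. On its carbon side, C4-H1 reads 1.58 Å in the transition structure. Then the metal and the end carbon: Cu1-C4 passes from 2.03 Å in the first minimum to 2.01 Å at the transition state. Next, the alkene itself. C5-C4 is 1.38 Å in the first minimum and 1.45 Å at the saddle point. The carbene stays on the metal throughout the step. At the transition state Cu1-C3 reads 1.90 Å. No bond lengths are given for the end, as too few were checked.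

Last, the energy profile.

The scale is gas-phase electronic energy, from the first minimum.

The forward step costs a 16.1 kcal/mol barrier.

The barrier belongs to one initial conformer.

The end lies 19.1 kcal/mol below the start. The profile closes with 35.2 kcal/mol for the reverse step.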